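What is the barrier of the step `O=[N+]([O-])c1ccc([SiH2:1][CH2:3][C:8]#[N:4])cc1>>O=[N+]([O-])c1ccc([SiH2:1][N:4]=[C:8]=[CH2:3])cc1`, and how does its value depend on the level of theory? Si1 carries two hydrogens and a para-nitrophenyl ring. C3 is a methylene group between Si1 and the cyano carbon C8, and C8 is triple-bonded to N4. In the product, Si1 stands on N4, and C8 is doubly bonded to both N4 and the methylene end C3. The step drawn here, read from left to right, is a 1,3 shift of silicon from carbon to nitrogen in alpha-silyl nitriles. The Si1-N4 bond forms and the Si1-C3 bond breaks; C3-C8 rises to a double bond and C8-N4 drops to a double bond.

The forecaster pictured Si1 bonded to C3 and N4 at once in the saddle point. The forecaster reasoned that silicon could tolerate a pentacoordinate-like arrangement. It expected the acute angle at silicon and the bent carbon framework to cost energy. The forecaster thought that the para-nitrophenyl group would make Si1 more electrophilic and would weaken Si1-C3. It reasoned that both effects would lower the barrier somewhat. The forecaster judged that the barrier would stay short of a bond-breaking limit. The forecaster reasoned that the silicon-nitrogen bond would be stronger than the silicon-carbon bond it replaced. The forecaster thought that the cumulated double bonds would cost more than that exchange would return. It expected the reaction to be endothermic.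

One convention covers the energies: the setting, unless another is named: electronic energy, ωB97M-V/def2-TZVP//B3LYP-D3(BJ)/def2-SVP, the gas phase, with a barrier measured from the reactant at its lowest located minimum. The calculation places the saddle point at a barrier of 51.3 kcal/mol in electronic energy above the reactant at its lowest located minimum at ωB97M-V/def2-TZVP//B3LYP-D3(BJ)/def2-SVP in the gas phase. The blind forecast of 36.0 kcal/mol for the barrier in electronic energy above the reactant at its lowest located minimum at ωB97M-V/def2-TZVP//B3LYP-D3(BJ)/def2-SVP in the gas phase lies 15.3 kcal/mol under the calculated value.

The same saddle point can be quoted at other levels. On the geometries optimised at B3LYP-D3(BJ)/def2-SVP, the saddle point's and those of the minima on both sides, the barrier in electronic energy above the reactant at its lowest located minimum in the gas phase comes to 54.6 kcal/mol at B3LYP-D3(BJ)/def2-SVP, 52.4 kcal/mol at M06-2X/6-31G(d), 53.0 kcal/mol at PBE0-D3(BJ)/def2-SVP, 49.5 kcal/mol at PBE0-D3(BJ)/def2-TZVP and 51.3 kcal/mol at ωB97M-V/def2-TZVP. Starting from the level of the geometries, in electronic energy in the gas phase, the change from B3LYP-D3(BJ)/def2-SVP to M06-2X/6-31G(d)//B3LYP-D3(BJ)/def2-SVP lowers the barrier, counted from the reactant at its lowest located minimum, by 2.2 kcal/mol. Next, in electronic energy in the gas phase, the change from B3LYP-D3(BJ)/def2-SVP to PBE0-D3(BJ)/def2-SVP//B3LYP-D3(BJ)/def2-SVP lowers the barrier, counted from the reactant at its lowest located minimum, by 1.6 kcal/mol. Finally, in electronic energy in the gas phase, the change from B3LYP-D3(BJ)/def2-SVP to PBE0-D3(BJ)/def2-TZVP//B3LYP-D3(BJ)/def2-SVP lowers the barrier, counted from the reactant at its lowest located minimum, by 5.1 kcal/mol.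

The step leads on to the silyl product. The path closes with a 7.3 kcal/mol reaction energy in electronic energy between the minima at the two ends of the path at B3LYP-D3(BJ)/def2-SVP in the gas phase. The same path carries an 8.8 kcal/mol reaction energy in electronic energy between the minima at the two ends of the path at ωB97M-V/def2-TZVP//B3LYP-D3(BJ)/def2-SVP in the gas phase. The two species show a 9.9 kcal/mol reaction energy in electronic energy between the reactant and the product, each at its lowest located minimum at ωB97M-V/def2-TZVP//B3LYP-D3(BJ)/def2-SVP in the gas phase. The blind forecast of 4.0 kcal/mol for the reaction energy in electronic energy between the reactant and the product, each at its lowest located minimum at ωB97M-V/def2-TZVP//B3LYP-D3(BJ)/def2-SVP in the gas phase lies 5.9 kcal/mol under the calculated value.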